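`O=[S@:6]1[CH2:4][CH:5]=[CH:2][C@@H:1](C(F)(F)F)[O:8]1`

Look at the ring before anything else. C1 carries the trifluoromethyl group and is bonded to the ring oxygen O8. S6 is bonded to O8 and to the methylene C4, and it carries a second oxygen outside the ring. C2 and C5 are the two carbons of the ring double bond, and they link C1 to C4, so the ring has six members. The step as drawn is `O=[S@:6]1[CH2:4][CH:5]=[CH:2][C@@H:1](C(F)(F)F)[O:8]1>>O=[S:6]=[O:8].FC(F)(F)/[CH:1]=[CH:2]/[CH:5]=[CH2:4]`. Reading the two sides against each other, C4-S6 and C1-O8 break. C4-C5 rises to a double bond, C2-C1 rises to a double bond, and C5-C2 drops to a single bond. O8-S6 gains double-bond character. The sulfur leaves with its two oxygens as `O=S=O`, beside the diene `C=C/C=C/C(F)(F)F`.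

The step drawn here, read from left to right, is a retro-hetero-Diels-Alder loss of sulfur dioxide from a sultine to a diene.

What should a chemist make of this from the drawing alone? The forecaster reasoned that the breaking bonds at C1 and C4 would both be weak and polarized. It also reasoned that the leaving molecule would be very stable. From these two points it expected the fragmentation to be comparatively easy. On the overall energy, the forecaster argued that the two broken bonds would be set against a new double bond and a stronger sulfur-oxygen bond. It expected the balance to come out uphill in electronic energy, and it thought the conjugated diene would help to limit that cost.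

Now for the calculation. The level is ωB97M-V/def2-TZVP//B3LYP-D3(BJ)/def2-SVP in the gas phase and the energies are given in electronic energy, unless something else is named; a barrier is counted from the reactant at its lowest located minimum. On that footing the climb to the saddle point comes to a barrier of 25.2 kcal/mol in electronic energy above the reactant at its lowest located minimum at ωB97M-V/def2-TZVP//B3LYP-D3(BJ)/def2-SVP in the gas phase. The blind forecast of 26.0 kcal/mol for the barrier in electronic energy above the reactant at its lowest located minimum at ωB97M-V/def2-TZVP//B3LYP-D3(BJ)/def2-SVP in the gas phase was 0.8 kcal/mol too high, which counts as a hit.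

That is the bare electronic number, and other kinds of energy give other numbers for the same saddle point. With zero-point energy included, the climb stands at a barrier of 23.4 kcal/mol in electronic energy with zero-point energy above the reactant at its lowest located minimum at ωB97M-V/def2-TZVP//B3LYP-D3(BJ)/def2-SVP in the gas phase. Enthalpy puts it at a barrier of 23.7 kcal/mol in enthalpy above the reactant at its lowest located minimum at ωB97M-V/def2-TZVP//B3LYP-D3(BJ)/def2-SVP in the gas phase. Free energy with harmonic modes gives a barrier of 22.8 kcal/mol in free energy (harmonic, 1 atm) above the reactant at its lowest located minimum at ωB97M-V/def2-TZVP//B3LYP-D3(BJ)/def2-SVP in the gas phase. Treating the low modes after Grimme gives a barrier of 23.0 kcal/mol in free energy (low modes after Grimme, 1 atm) above the reactant at its lowest located minimum at ωB97M-V/def2-TZVP//B3LYP-D3(BJ)/def2-SVP in the gas phase.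

The standard state of a free energy for a dissolved species is the fixed concentration at which that species is counted. On the concentration standard, harmonic modes give a barrier of 22.8 kcal/mol in free energy (harmonic, 1 M) above the reactant at its lowest located minimum at ωB97M-V/def2-TZVP//B3LYP-D3(BJ)/def2-SVP in the gas phase. The Grimme treatment gives a barrier of 23.0 kcal/mol in free energy (low modes after Grimme, 1 M) above the reactant at its lowest located minimum at ωB97M-V/def2-TZVP//B3LYP-D3(BJ)/def2-SVP in the gas phase.

The zero of the count is a choice as well. The minimum at the reactant end of the path is a starting point of its own, and from there the climb is a barrier of 25.2 kcal/mol in electronic energy above the minimum at the reactant end of the path at ωB97M-V/def2-TZVP//B3LYP-D3(BJ)/def2-SVP in the gas phase.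

That leaves where the step leads. The path ends show a 7.3 kcal/mol reaction energy in electronic energy between the minima at the two ends of the path at B3LYP-D3(BJ)/def2-SVP in the gas phase. The same ends also show a 3.4 kcal/mol reaction energy in electronic energy between the minima at the two ends of the path at ωB97M-V/def2-TZVP//B3LYP-D3(BJ)/def2-SVP in the gas phase. The relaxed products give a 4.6 kcal/mol reaction energy in electronic energy between the separate, relaxed molecules of the two sides at ωB97M-V/def2-TZVP//B3LYP-D3(BJ)/def2-SVP in the gas phase. The blind forecast of 7.0 kcal/mol for the reaction energy in electronic energy between the separate, relaxed molecules of the two sides at ωB97M-V/def2-TZVP//B3LYP-D3(BJ)/def2-SVP in the gas phase was 2.4 kcal/mol too high.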